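`C[Si](C)(C)C[C:8]#[N+:1][CH-:4][C:6](C#N)=[CH2:5]`

Start with C8-C5, the one bond that has to be made, and with the reaction as drawn: `C[Si](C)(C)C[C:8]#[N+:1][CH-:4][C:6](C#N)=[CH2:5]>>C[Si](C)(C)C[C:8]1=[N:1][CH:4]=[C:6](C#N)[CH2:5]1`. As drawn, from left to right, this step is a 1,5-electrocyclisation of a C-vinyl nitrile ylide. What do you see in the reactant `[CH2:5]=[C:6](C#N)[CH-:4][N+:1]#[C:8]C[Si](C)(C)C`? An open chain that runs C8, N1, C4, C6, C5. What sits at each of these atoms? C8 carries a trimethylsilylmethyl group and is triply bonded to N1, which bears the formal positive charge. C4 bears one hydrogen and the formal negative charge. C6 carries the cyano group, and C5 is the methylene end of its double bond to C6. Now take the bonds in turn. C8-C5 forms between the two ends of the chain. C8-N1 is drawn triple on the left and double on the right. C6-C5 drops to a single bond, and C4-C6 rises to a double bond. What do you get? The product `C[Si](C)(C)C[C:8]1=[N:1][CH:4]=[C:6](C#N)[CH2:5]1` is a five-membered ring with no formal charges, and C5 is now its methylene carbon between C6 and C8. Both barriers are electronic energies in the gas phase, counted from the reactant at its lowest located minimum, on geometries from B3LYP-D3(BJ)/def2-SVP. This step's barrier reads 12.5 kcal/mol at M06-2X/def2-TZVP and 9.5 kcal/mol at ωB97M-V/def2-TZVP, a move by -3.0 kcal/mol. Computed alike, 145 steps of its class show a median move of -3.0 kcal/mol; eight of ten moves range from -3.4 kcal/mol to -2.6 kcal/mol: this step lies inside that span. The barrier at ωB97M-V/def2-TZVP of a next step computed alike is estimated by its barrier at M06-2X/def2-TZVP with the class's median added, give or take 0.4 kcal/mol: no fewer than eight of ten counted steps lay within the allowance. Left as it stands, this step's 12.5 kcal/mol at M06-2X/def2-TZVP lies 3.0 kcal/mol from its barrier at ωB97M-V/def2-TZVP; once the median is added the distance is 0.0 kcal/mol (the sum: 9.5 kcal/mol): within the allowance. This step belongs to the 145 steps counted.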